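`O=[C:9]=[C:5](F)F.C[Si](C)(C)[C:1]#[C:2]C(F)(F)F`

Two bonds have to be made, C5-C1 and C9-C2, and I write the step out to see them: `O=[C:9]=[C:5](F)F.C[Si](C)(C)[C:1]#[C:2]C(F)(F)F>>C[Si](C)(C)[C:1]1=[C:2](C(F)(F)F)[C:9](=O)[C:5]1(F)F`. As drawn, from left to right, this step is a [2+2] cycloaddition of a ketene with an alkyne to a cyclobutenone.

I read the left side. In one molecule C9 carries the oxygen and is doubly bonded to C5. C5 carries two fluorines. In the other molecule C1 and C2 share a triple bond. C1 carries the trimethylsilyl group and C2 carries the trifluoromethyl group.

Now the right side. C5 is bonded to C1 and C9 is bonded to C2, so a ring closes. The drawn product holds a ring of four carbon atoms. C5-C9 drops to a single bond. C2-C1 is drawn triple on the left and double on the right. C9 keeps its oxygen and C5 keeps its fluorines.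

The bonds are settled, and I turn to energies. The saddle point and the minima on both sides come from an optimisation at B3LYP-D3(BJ)/def2-SVP. Every other level here is a single point on those structures. I have four questions. How high is the barrier at the level of the geometry? What do the other levels give for this same saddle point? What reaction energy does each level give? How far does each barrier stand from the value at the geometry's own level?

I fix the convention now: unless the sentence names something else, read every energy as electronic energy at B3LYP-D3(BJ)/def2-SVP in the gas phase and every barrier as measured from the complex of the two partners.

The step has a barrier of 8.1 kcal/mol in electronic energy above the complex of the two partners at B3LYP-D3(BJ)/def2-SVP in the gas phase. I keep the structures and take the energy again, which brings a barrier of 8.6 kcal/mol in electronic energy above the complex of the two partners at B3LYP-D3(BJ)/def2-TZVP//B3LYP-D3(BJ)/def2-SVP in the gas phase. The third level delivers a barrier of 9.0 kcal/mol in electronic energy above the complex of the two partners at M06-2X/6-31G(d)//B3LYP-D3(BJ)/def2-SVP in the gas phase. The fourth level gives a barrier of 10.9 kcal/mol in electronic energy above the complex of the two partners at ωB97X-D/def2-SVP//B3LYP-D3(BJ)/def2-SVP in the gas phase.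

Now the whole step, from one end to the other, level by level. I start with a reaction energy that comes to -64.6 kcal/mol in electronic energy between the minima at the two ends of the path at B3LYP-D3(BJ)/def2-SVP in the gas phase. Next on my list stands a reaction energy that comes to -58.9 kcal/mol in electronic energy between the minima at the two ends of the path at B3LYP-D3(BJ)/def2-TZVP//B3LYP-D3(BJ)/def2-SVP in the gas phase. The third entry is a reaction energy that comes to -67.4 kcal/mol in electronic energy between the minima at the two ends of the path at M06-2X/6-31G(d)//B3LYP-D3(BJ)/def2-SVP in the gas phase. The fourth is a reaction energy that comes to -71.6 kcal/mol in electronic energy between the minima at the two ends of the path at ωB97X-D/def2-SVP//B3LYP-D3(BJ)/def2-SVP in the gas phase.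

That leaves my last question. I take the single points one at a time, in the same order. From B3LYP-D3(BJ)/def2-SVP to B3LYP-D3(BJ)/def2-TZVP//B3LYP-D3(BJ)/def2-SVP the barrier, counted from the complex of the two partners, moves by 0.5 kcal/mol: the two values count as about the same; both barriers are in electronic energy in the gas phase. I go on to the next one. From B3LYP-D3(BJ)/def2-SVP to M06-2X/6-31G(d)//B3LYP-D3(BJ)/def2-SVP the barrier, counted from the complex of the two partners, moves by 0.9 kcal/mol: the two values count as about the same; both barriers are in electronic energy in the gas phase. One level remains. From B3LYP-D3(BJ)/def2-SVP to ωB97X-D/def2-SVP//B3LYP-D3(BJ)/def2-SVP the barrier, counted from the complex of the two partners, rises by 2.8 kcal/mol; both barriers are in electronic energy in the gas phase.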